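A: The drawn step is `c12[C@@H:6](NC=O)[C@@H](C(C)(C)Oc2ccc(c1)C#N)O.c1cc2C([N:9]([O:5])C(c2cc1)=O)=O>>[C@H]1(O)[C:6](NC=O)c2cc(C#N)ccc2OC1(C)C.O=C1[N:9](C(=O)c2c1cccc2)[OH:5]`

B: What can you read off the two sides?

A: In the substrate on the left, C6 is bonded to H6, to the formamide nitrogen, to a carbon of the benzene ring and to the ring carbon bearing the hydroxyl group. In the phthalimide oxyl, O5 sits on N9. On the right, the former H6 is bonded to O5 and C6 carries no hydrogen. So C6-H6 breaks and H6-O5 forms.

B: What class of step is that?

A: In kind, the step is a hydrogen atom transfer to the phthalimide N-oxyl radical.

B: And what would someone reason from the structures alone?

A: The forecaster saw the structures, the changing bonds, the method and the questions, and no number. The forecaster reasoned that the radical left at C6 would be stabilised by the aromatic ring and by the nitrogen lone pair. It thought the carbon-hydrogen bond should be considerably weaker than an ordinary benzylic one. It judged the oxygen-hydrogen bond of the product to be of moderate strength.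

B: What would stand against the transfer?

A: The forecaster thought polar effects would favour partial positive charge at C6, and that the nitrogen would help there. It argued that the electron-poor ring and the neighbouring hydroxyl group would oppose this slightly. It also expected binding between the two partners to be partly lost at the geometry needed for transfer. The forecaster judged the barrier from these points.

B: And the two bonds at the saddle point?

A: The forecaster reasoned that a balanced transfer would have the forming bond somewhat shorter than the breaking one. It expected both bonds to be stretched, with H6-O5 the shorter of the two.

B: Then to the calculation.

A: Turning to it, gas-phase electronic energy is meant, measured from the complex of both partners. The origin of both geometries and energies is the neural network potential OrbMol v2. The potential approximates ωB97M-V/def2-TZVPD. A small network taught on like steps at the potential's target DFT level adjusted the electronic energies and left the geometries unchanged.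

B: Where do the two sides lie?

A: The step has a reaction energy of -6.5 kcal/mol from one end of the path to the other, with the products still together as one complex.

B: What is the barrier?

A: The calculation arrives at an 18.3 kcal/mol barrier. The blind forecast of 11.0 kcal/mol for the barrier lay 7.3 kcal/mol too low. The start is one located arrangement of the partners, in one conformer, which need not be the lowest.

B: How long is N9-O5 in each picture?

A: The three structures have N9-O5 of length 1.25 Å in the path's first minimum, N9-O5 measuring 1.32 Å in the transition state and N9-O5 measuring 1.36 Å at the path's end.

B: Now the bond to H6 on the carbon side.

A: The substrate has C6-H6 of length 1.09 Å in the path's first minimum, and the saddle point has C6-H6 at 1.30 Å at the transition state. The forecast of 1.28 Å for C6-H6 was 0.02 Å too short.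

B: And the bond to H6 on the oxygen side?

A: The product has an H6-O5 length of 0.99 Å at the product end of the path, and the saddle point has an H6-O5 distance of 1.26 Å in the transition state. The guess of 1.23 Å for H6-O5 turned out 0.03 Å too short. Electronic energies include no zero-point energy, while a hydrogen moves in this step. Not drawn is a hydrogen bond at the end, from the former H6 to a hydroxyl oxygen. The drawing leaves out a hydrogen bond from a hydrogen on nitrogen that stays on its atom to a carbonyl oxygen (two bonds from N9), present at all three points.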